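Which bonds have to be made and which broken, label by label, across `FC(F)(F)O/[CH:7]=[CH:4]/COC/[CH:1]=[CH:2]/[CH:3]=[CH2:8]>>FC(F)(F)O[C@H:7]1[CH2:8][CH:3]=[CH:2][C@H:1]2COC[C@@H:4]21`?

As drawn, from left to right, this step is an intramolecular Diels-Alder reaction.

Two bonds form: C8-C7 and C1-C4. Every other change is one of bond order, and the skeleton loses no bond outright. The bond between C7 and C4 drops to a single bond. C8-C3 drops to a single bond, and C2-C1 drops to a single bond as well. C3-C2 rises to a double bond.

What sits on the four atoms of the diene? The diene runs C1, C2, C3, C8, with double bonds between C1 and C2 and between C3 and C8. C8 is a methylene end. C2 and C3 each bear one hydrogen. C1 bears one hydrogen and the tether.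

What sits on the other double bond? C7 and C4 each bear one hydrogen. C7 also carries the trifluoromethoxy group, bound through its oxygen. C4 carries the other end of the tether.

What is the tether? It is a chain of three atoms, a methylene, an ether oxygen and a second methylene, running from C4 to C1. Diene and alkene therefore belong to one molecule.

What is new in the product? A six-membered carbocycle now contains C7, C8, C3, C2, C1 and C4, with its one double bond between C3 and C2. The tether, with C1 and C4, closes a five-membered ring that holds the oxygen, and the two rings share C1-C4. C7 now bears the trifluoromethoxy group and one hydrogen, C8 is a ring methylene, and C1 and C4 are the fusion carbons, each with one hydrogen.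

Geometries from B3LYP-D3(BJ)/def2-SVP; on them electronic energies in the gas phase, barriers from the reactant at its lowest located minimum.

From B3LYP-D3(BJ)/def2-SVP to ωB97M-V/def2-TZVP this step's barrier goes from 27.7 kcal/mol to 32.4 kcal/mol: by +4.7 kcal/mol.

Its class, 329 steps computed alike, has a median of +5.0 kcal/mol for that change, with eight of ten from +4.1 kcal/mol to +6.1 kcal/mol: this step lies inside that span.

For a next step of this class computed alike: add the class's median to the barrier at B3LYP-D3(BJ)/def2-SVP and allow for 1.1 kcal/mol: so near the sum came to the barrier at ωB97M-V/def2-TZVP in eight of ten or more of these steps.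

Tried on this step: 32.7 kcal/mol expected, 32.4 kcal/mol found at ωB97M-V/def2-TZVP: off by 0.3 kcal/mol, inside the allowance.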